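An ethyl group, a pyridine ring, a methyl group and a silyl group sit on or next to the reacting atoms of this reaction: `CC[C:5](=[O:6])/[C:1](c1ccncc1)=[C:2](/C)[O:4][SiH3:3]>>CC/[C:5]([O:6][SiH3:3])=[C:1](\c1ccncc1)[C:2](C)=[O:4]`. The step drawn here, read from left to right, is a 1,5-shift of a silyl group between the two oxygens of a silyl enol ether of a 1,3-dicarbonyl compound.

What do you have in the reactant? Start at C1, the carbon between C2 and C5. It bears the pyridine ring, joined through the ring carbon opposite the ring nitrogen. C1 is double-bonded to C2, and C2 carries the methyl group and O4, so this stretch of the chain is the enol ether. O4 holds the silyl group, and Si3 bears three hydrogens. On the other side of C1 stands C5, which carries the ethyl group and is double-bonded to O6. That makes C5 a ketone carbon, and O6 has no other partner.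

Is anything lost or gained? You have one molecule on each side of the arrow, and the two are isomers. Which bonds must change, then? Begin with silicon: O6-Si3 forms and O4-Si3 breaks. Now look at the carbon chain: C5-C1 rises to a double bond and C1-C2 drops to a single bond. In the same step, C2-O4 rises to a double bond and O6-C5 drops to a single bond.

And what is new in the product? O6 now bears the silyl group, C5 and C1 form the enol ether double bond, and C2 is the ketone carbon, with O4 as its oxygen.

On geometries from B3LYP-D3(BJ)/def2-SVP throughout: electronic energies in the gas phase, with barriers from the reactant at its lowest located minimum. 5.4 kcal/mol at B3LYP/def2-SVP, 4.9 kcal/mol at B3LYP-D3(BJ)/def2-SVP: this step's barrier moves by -0.5 kcal/mol between the two. The 96 steps of its class computed alike show -0.3 kcal/mol in the median for that change, eight of ten between -0.8 kcal/mol and +0.4 kcal/mol: this step lies inside that span. Between B3LYP/def2-SVP and B3LYP-D3(BJ)/def2-SVP the class's median move is small, -0.3 kcal/mol: on a next step of this class computed alike it is the allowance that counts: 0.7 kcal/mol around the barrier at B3LYP/def2-SVP with the median added, as in eight of ten or more of these steps. On this step itself 5.4 kcal/mol with the median added gives 5.1 kcal/mol, 0.2 kcal/mol from the 4.9 kcal/mol at B3LYP-D3(BJ)/def2-SVP: within that allowance; with nothing added the two barriers lie 0.5 kcal/mol apart; this step is itself among the 96 steps counted.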